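Which bonds have to change in `O=C/[CH:7]=[CH:5]/COC/[CH:3]=[CH:4]/[CH:6]=[CH2:1]>>O=C[C@@H:7]1[CH2:1][CH:6]=[CH:4][C@H:3]2COC[C@H:5]21`?

Two bonds have to be made, C1-C7 and C3-C5, and no link between two atoms is broken outright. The step drawn here, read from left to right, is an intramolecular Diels-Alder reaction.

What goes is double-bond character: C7-C5 drops to a single bond, C1-C6 drops to a single bond, and C4-C3 drops to a single bond, while C6-C4 rises to a double bond.

Now the molecules. The reactant is one open chain. The four carbons C3, C4, C6 and C1 form its diene, which ends in a methylene end at C1. C7 and C5 are the two carbons of the other double bond, and the aldehyde group stands on C7. C5 and C3 each carry a methylene group, and the ether oxygen joins these two methylene groups, so the diene and the double bond belong to a single molecule. The double bonds C7-C5 and C4-C3 are both drawn trans.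

The product is a single molecule as well, and it is bicyclic. It has a six-membered carbocycle with one carbon-carbon double bond, and a five-membered ring that contains the ether oxygen. The two rings share the new bond C3-C5. As drawn, C7, C5 and C3 are stereocentres, each with one hydrogen.

The geometries, the harmonic frequencies and the energies all come from one level, B3LYP-D3(BJ)/def2-SVP in the gas phase; throughout this class one molecule becomes another; for both reaction energies the reactant side's energy is taken off the product side's: a difference between the reactant and the product, each at its lowest located minimum; free energies are for ideal gases at 298.15 K, each species at 1 atm. The correction of this step is +6.9 kcal/mol: its reaction energy is -31.7 kcal/mol in electronic energy and -24.8 kcal/mol in free energy. The correction splits into +2.4 kcal/mol from zero-point energy and thermal enthalpy and +4.5 kcal/mol from the entropy term. Taking every class together, over 14,077 computed steps in which one molecule becomes another, none larger than 26 non-hydrogen atoms, the middle one of the corrections is 0.0 kcal/mol; four in five stay between -1.7 kcal/mol and +2.8 kcal/mol; where no class is known, nothing is added to the electronic reaction energy; keep a margin of 2.8 kcal/mol. For the 360 steps counted in this class alone the correction has a median of +7.5 kcal/mol and spans +6.3 kcal/mol to +9.1 kcal/mol in four cases of five; the step told here stands inside that range. With the class known, add 7.5 kcal/mol to a further step's electronic reaction energy to get the one in free energy, with a margin of 1.6 kcal/mol, as far as that range reaches from the median; the margins told here describe the correction's spread, not the reaction energy's accuracy. Here the rule by the count of molecules leaves -31.7 kcal/mol as it stands, and the calculation gives -24.8 kcal/mol: a gap of 6.9 kcal/mol, outside that rule's margin of 2.8 kcal/mol. The class's rule, worked likewise: -31.7 kcal/mol plus 7.5 kcal/mol gives -24.2 kcal/mol, 0.6 kcal/mol from the computed -24.8 kcal/mol, inside the class's margin of 1.6 kcal/mol; here the class's rule comes nearer.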